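The forecaster could see the two drawn structures, the list of bonds that change, and the level and medium of the calculation; it could see no energy, no length and no bond order. The reactant is `C/[C:5](N/[CH:8]=[CH:1]\N)=[CH:2]/[CH3:3]` and the product is `C[C:5]1([CH:2]=[CH2:3])N[CH:8]1[CH2:1]N`. In the reactant the methyl carbon C3 carries H3 and is joined to C2, which is doubly bonded to C5. C5 bears a methyl group and a nitrogen atom, and that nitrogen is joined to C8, which is doubly bonded to C1, the carbon with the amino group. In the step C3-H3 breaks and C1-H3 forms. C5-C8 forms as well, and with the nitrogen atom between C5 and C8 it closes a ring of three atoms. C3-C2 rises to a double bond, C5-C2 drops to a single bond, and C8-C1 drops to a single bond. The reacting atoms H3, C3, C2, C5, C8 and C1 form a ring of six atoms at the transition state.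

From these structures the forecaster reasoned that the hydrogen transfer alone should be geometrically comfortable. It reasoned that the closure of the small ring would be the costly part, since an open conjugated chain would have to give way to a three-membered ring. The substituents were expected to offer some help, and the forecaster judged that this help would not offset the cost of the ring. The forecaster concluded that the reaction should run uphill in energy, and that the barrier should stand above that of an ordinary open-chain transfer of this type. Because the product was expected to lie above the reactant, the forecaster inferred that the transition state should be late. H3 was pictured as already departing from C3 at that point. The forecaster thought that C5 and C8 should already be close there, since it assumed that the ring would have to be almost closed for the hydrogen to complete its transfer.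

Now the geometry of the saddle point. The calculation gives C1-H3 at 1.33 Å and C5-C8 at 1.98 Å and C3-H3 at 1.50 Å at the transition state, and a single imaginary frequency of 1180i cm-1 marks it as a transition state. For comparison, the ends of the path show C3-H3 measuring 1.10 Å at the reactant end of the path and C5-C8 measuring 1.52 Å at the product end of the path. The motion along the imaginary mode can be split among the three bonds: of the stretching of the three forming and breaking bonds in the imaginary mode, C3-H3 makes up 51%, and of the stretching of the three forming and breaking bonds in the imaginary mode, C5-C8 makes up 1%.

How far has each bond changed? A convention comes in here: charges are IAO charges and bond orders are Wiberg bond orders in the IAO basis, at B3LYP-D3(BJ)/def2-SVP. By this measure C3-H3 stands at 60% of its change in bond order at the transition state, C1-H3 stands at 56% of its change in bond order, and C5-C8 stands at 42% of its change in bond order. The calculation also finds that on average the three forming and breaking bonds stand at 53% of their change in bond order. As for the course of the reaction, the path runs in one stage.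

The question of height remains, and it needs a convention of its own: what follows is electronic energy at ωB97M-V/def2-TZVP on geometries from B3LYP-D3(BJ)/def2-SVP in the gas phase wherever nothing else is named, with each barrier counted from the minimum at the reactant end of the path. The calculation gives a barrier of 54.2 kcal/mol in electronic energy above the minimum at the reactant end of the path at ωB97M-V/def2-TZVP//B3LYP-D3(BJ)/def2-SVP in the gas phase. For the step from end to end it gives a reaction energy of 16.0 kcal/mol in electronic energy between the minima at the two ends of the path at ωB97M-V/def2-TZVP//B3LYP-D3(BJ)/def2-SVP in the gas phase.

The verdicts can be taken item by item. On the barrier: the blind forecast of 45.0 kcal/mol for the barrier in electronic energy above the minimum at the reactant end of the path at ωB97M-V/def2-TZVP//B3LYP-D3(BJ)/def2-SVP in the gas phase came out 9.2 kcal/mol too low. On the position of the saddle point: the blind forecast that the transition state would be late does not hold: the saddle point is central. On the ring-closing distance: the blind forecast of 2.10 Å for C5-C8 at the transition state came out 0.12 Å too long, which counts as a hit. On the breaking bond to hydrogen: the forecast of 1.40 Å for C3-H3 came out 0.10 Å too short, which counts as a hit.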